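`F[C:8]([CH:9]=[CH2:2])=[CH2:1].O=C1C=C(Br)C(=O)[CH:7]=[CH:6]1`

Six carbons make up the ring in which the bonds change: C1, C8, C9 and C2 from one partner, C6 and C7 from the other. The four-carbon partner is `F[C:8]([CH:9]=[CH2:2])=[CH2:1]`, a chain of two double bonds that carries fluorine on the inner carbon C8. The other is `O=C1C=C(Br)C(=O)[CH:7]=[CH:6]1`, a six-membered ring with two carbonyl groups and two ring double bonds; bromine stands on one of these, and the unsubstituted one is C6-C7.

Reading from the starting structures to `O=C1C=C(Br)C(=O)[C@@H:7]2[CH2:1][C:8](F)=[CH:9][CH2:2][C@H:6]12`, C2-C6 forms and C1-C7 forms. C2-C9 drops to a single bond, C8-C1 drops to a single bond, and C6-C7 drops to a single bond. C9-C8 rises to a double bond, so fluorine ends up on an alkene carbon of the new ring. The calculation locates a saddle point of exo shape, at which the reacting atoms form a ring of six.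

For anyone who plans chemistry around a quoted barrier, two questions are open. How high is the climb to this saddle point? And how does the figure differ when the same structures are evaluated with another method?

A convention comes before any figure: what follows is electronic energy at B3LYP-D3(BJ)/def2-SVP in the gas phase wherever nothing else is named, with each barrier counted from the separated molecules. The saddle point and the minima on both sides were optimised there, and each other level is a single point on those structures.

The shifts come before the barriers, beginning with the same method minus its correction term: going from B3LYP-D3(BJ)/def2-SVP to B3LYP/def2-SVP//B3LYP-D3(BJ)/def2-SVP, in electronic energy in the gas phase, raises the barrier, counted from the separated molecules, by 10.7 kcal/mol. With the other method, going from B3LYP-D3(BJ)/def2-SVP to PBE0-D3(BJ)/def2-SVP//B3LYP-D3(BJ)/def2-SVP, in electronic energy in the gas phase, lowers the barrier, counted from the separated molecules, by 2.0 kcal/mol.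

Now the barriers themselves, in the same sequence. At the geometry's own level the computed result is a barrier of 10.7 kcal/mol in electronic energy above the separated molecules at B3LYP-D3(BJ)/def2-SVP in the gas phase. The single point that comes next returns a barrier of 21.4 kcal/mol in electronic energy above the separated molecules at B3LYP/def2-SVP//B3LYP-D3(BJ)/def2-SVP in the gas phase. The remaining single point yields a barrier of 8.6 kcal/mol in electronic energy above the separated molecules at PBE0-D3(BJ)/def2-SVP//B3LYP-D3(BJ)/def2-SVP in the gas phase.

What does the reaction give back once both new bonds are made? Optimised structures on both sides lead to a -43.3 kcal/mol reaction energy in electronic energy between the separate, relaxed molecules of the two sides at B3LYP-D3(BJ)/def2-SVP in the gas phase. Next in the sequence stands a -34.0 kcal/mol reaction energy in electronic energy between the separate, relaxed molecules of the two sides at B3LYP/def2-SVP//B3LYP-D3(BJ)/def2-SVP in the gas phase. For the remaining level the answer is a -54.2 kcal/mol reaction energy in electronic energy between the separate, relaxed molecules of the two sides at PBE0-D3(BJ)/def2-SVP//B3LYP-D3(BJ)/def2-SVP in the gas phase.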